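`C=[CH:1][C:4](=O)/[CH:5]=[C:3](\C)O`

Four reacting atoms, C1, C3, C4 and C5, make up the ring at the transition state of this step: `C=[CH:1][C:4](=O)/[CH:5]=[C:3](\C)O>>C=[CH:1][C:3](C)(O)[CH:5]=[C:4]=O`. Before any energy, what has to be known is what the drawing itself allows. On the left, C4 carries the carbonyl oxygen, C5 and the vinyl group through C1, while C3 bears a methyl group and a hydroxyl group and is doubly bonded to C5. On the right, C3 carries the vinyl group through C1 as well as the methyl and hydroxyl groups, and C4 is doubly bonded to both C5 and its oxygen. Checked bond by bond: C3-C1 forms, C4-C1 breaks, C4-C5 rises to a double bond, and C3-C5 drops to a single bond. So the vinyl group has passed from C4 to C3.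

What do the energies rest on? The saddle point and the minima on both sides were optimised at B3LYP-D3(BJ)/def2-SVP, and every other level here is a single point on those geometries. How high is the barrier of this shift? What does each other level give for it? By how much does each differ from the geometry's own level?

Any answer needs a convention: what follows is electronic energy at B3LYP-D3(BJ)/def2-SVP in the gas phase wherever nothing else is named, with each barrier counted from the minimum at the reactant end of the path. On that footing the step carries a barrier of 62.2 kcal/mol in electronic energy above the minimum at the reactant end of the path at B3LYP-D3(BJ)/def2-SVP in the gas phase. A sceptic does not stop at a single figure. The calculation brings a barrier of 62.6 kcal/mol in electronic energy above the minimum at the reactant end of the path at B3LYP/def2-SVP//B3LYP-D3(BJ)/def2-SVP in the gas phase. The same geometries also carry a barrier of 65.6 kcal/mol in electronic energy above the minimum at the reactant end of the path at M06-2X/def2-TZVP//B3LYP-D3(BJ)/def2-SVP in the gas phase. The third of these levels gives a barrier of 64.5 kcal/mol in electronic energy above the minimum at the reactant end of the path at ωB97M-V/def2-TZVP//B3LYP-D3(BJ)/def2-SVP in the gas phase.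

What of the two ends of the path, taken apart from the saddle point? The step has a reaction energy in electronic energy between the minima at the two ends of the path at B3LYP-D3(BJ)/def2-SVP in the gas phase that comes to 10.8 kcal/mol. Beside it stands a reaction energy in electronic energy between the minima at the two ends of the path at B3LYP/def2-SVP//B3LYP-D3(BJ)/def2-SVP in the gas phase that comes to 10.9 kcal/mol. Then come a reaction energy in electronic energy between the minima at the two ends of the path at M06-2X/def2-TZVP//B3LYP-D3(BJ)/def2-SVP in the gas phase that comes to 7.5 kcal/mol and a reaction energy in electronic energy between the minima at the two ends of the path at ωB97M-V/def2-TZVP//B3LYP-D3(BJ)/def2-SVP in the gas phase that comes to 7.5 kcal/mol.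

Only now can the size of each difference in the barrier be asked for, in the same order of levels. Set against B3LYP-D3(BJ)/def2-SVP, B3LYP/def2-SVP//B3LYP-D3(BJ)/def2-SVP moves the barrier, counted from the minimum at the reactant end of the path, by 0.4 kcal/mol, which counts as about the same, both in electronic energy in the gas phase. Next, set against B3LYP-D3(BJ)/def2-SVP, M06-2X/def2-TZVP//B3LYP-D3(BJ)/def2-SVP raises the barrier, counted from the minimum at the reactant end of the path, by 3.4 kcal/mol, both in electronic energy in the gas phase. And set against B3LYP-D3(BJ)/def2-SVP, ωB97M-V/def2-TZVP//B3LYP-D3(BJ)/def2-SVP raises the barrier, counted from the minimum at the reactant end of the path, by 2.3 kcal/mol, both in electronic energy in the gas phase.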